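Three bonds have to change in `CC[CH2:7][C:2](C)(C)[N+:8](=[O:5])[O-:1]>>CC[CH:7]=[C:2](C)C.[N:8](=[O:5])[OH:1]`: H7-O1 forms, while H7-C7 and C2-N8 break. As drawn, from left to right, this step is a five-centre loss of nitrous acid from a nitroalkane. One molecule goes in and two come out. In the reactant `CC[CH2:7][C:2](C)(C)[N+:8](=[O:5])[O-:1]` the nitro group stands on C2, which also bears two methyl groups; its neighbour C7 bears an ethyl group and two hydrogens, one of them H7. C2 has no hydrogen of its own, so the hydrogen that moves comes, as drawn, from C7. N8 carries a formal positive charge and O1 a formal negative one, and O5 is drawn doubly bonded to N8. Read along the bonds, H7, C7, C2, N8 and O1 form a chain, and the new bond joins its two ends. With H7 gone from C7 and N8 gone from C2, C7-C2 rises to a double bond in the alkene `CC[CH:7]=[C:2](C)C`, and O1 ends up bearing the former H7 in `[O:5]=[N:8][OH:1]`. Both products are neutral, so the formal charges on N8 and O1 are gone on the right-hand side.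

The open matters are the height of the barrier, the place of the transition state on the path and the timing of the bond changes. For the energies, unless something else is named, an energy here is an electronic energy at B3LYP-D3(BJ)/def2-SVP in the gas phase, and a barrier is counted from the minimum at the reactant end of the path. For the bonds, bond orders are Wiberg bond orders in the IAO basis and charges are IAO charges.

The bond to watch on the climb is C2-N8. In the calculation, at 25% of the stretch of the path in which the bonds change the electronic energy at B3LYP-D3(BJ)/def2-SVP in the gas phase is 19.3 kcal/mol above the minimum at the reactant end of the path, with H7-O1 at 2.02 Å (bond order 0.03), H7-C7 at 1.10 Å (0.90), C2-N8 at 1.93 Å (0.58). The next atom to follow is H7. Where does the transition state lie? The transition state lies at 79% of the stretch of the path in which the bonds change. How high does it stand? The calculation gives the path a barrier in electronic energy above the minimum at the reactant end of the path at B3LYP-D3(BJ)/def2-SVP in the gas phase that comes to 43.1 kcal/mol. Beside it stands a barrier in electronic energy above the minimum at the reactant end of the path at ωB97M-V/def2-TZVP//B3LYP-D3(BJ)/def2-SVP in the gas phase that comes to 46.3 kcal/mol. How far have the bond changes come there? Judged by how far the bond changes have come at the transition state, 62% on average (under 40% early, over 60% late), the transition state is late; the per cent of the stretch says where it lies on the way, which is another measure. Which has come further at that saddle point, C2-N8 or H7-O1? At the transition state, C2-N8 is further along than H7-O1. And do H7-C7 and H7-O1 change together or one after the other? Along the path H7-C7 and H7-O1 change together. Along the path the bonds change in one stage.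

The bond to look at next is H7-O1. Then at 99% of the stretch of the path in which the bonds change the electronic energy at B3LYP-D3(BJ)/def2-SVP in the gas phase is 31.9 kcal/mol above the minimum at the reactant end of the path, with H7-O1 at 1.00 Å (bond order 0.74), H7-C7 at 1.79 Å (0.09), C2-N8 at 2.41 Å (0.04). The point at 99% of that stretch is not the path's end: its energy stands 13.8 kcal/mol above the minimum at the product end of the path. The step comes with an 18.1 kcal/mol reaction energy in electronic energy between the minima at the two ends of the path at B3LYP-D3(BJ)/def2-SVP in the gas phase.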